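In the reaction as drawn, `COC(=O)C[C:9]1=[C:2](Cl)[CH2:6][C:7](=[O:8])[CH2:3]1>>COC(=O)C[C:9]([C:2](Cl)=[CH2:6])=[CH2:3].[C-:7]#[O+:8]`, a chlorine atom sits on C2, a side chain ending in a methyl ester sits on C9, and C3 and C6 are the two methylene groups bonded to the carbonyl carbon C7. The step drawn here, read from left to right, is a cheletropic loss of carbon monoxide from a cyclic ketone to a diene.

The reactant holds a ring of five carbon atoms, with C9, C2, C6, C7 and C3 in that order around it. The ring carries a carbon-carbon double bond, C2-C9, and a ketone carbonyl, C7-O8. C7 is bonded to neither C2 nor C9: one methylene group stands between the carbonyl carbon and each end of the double bond. Neither C2 nor C9 bears a hydrogen. The side chain on C9 runs through one methylene group to the ester carbonyl carbon, and the ester group is not among the atoms whose bonds change.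

Two bonds break, C6-C7 and C3-C7, and these are the two ring bonds at the carbonyl carbon. The ring opens at C7, and C7 and O8 leave the carbon framework as a separate molecule, `[C-:7]#[O+:8]`. C7-O8, a double bond in the ketone, is a triple bond in carbon monoxide, with a formal negative charge on C7 and a formal positive charge on O8. In the diene `[CH2:6]=[C:2](Cl)[C:9](=[CH2:3])CC(=O)OC`, C6-C2 rises to a double bond and C9-C3 rises to a double bond, while C2-C9 drops to a single bond. C6 and C3 are now terminal methylene groups, C2 still bears chlorine, and C9 still bears the side chain.

Geometries from B3LYP-D3(BJ)/def2-SVP; on them electronic energies in the gas phase, barriers from the reactant at its lowest located minimum. At M06-2X/def2-TZVP this step's barrier is 56.2 kcal/mol, at ωB97M-V/def2-TZVP 58.2 kcal/mol: a move by +2.0 kcal/mol. The 378 steps of its class computed alike show +2.4 kcal/mol in the median for that change, eight of ten between +2.0 kcal/mol and +2.7 kcal/mol: this step lies at the lower edge of that span. A next step of this class computed alike: its barrier at M06-2X/def2-TZVP plus the class's median, give or take 0.4 kcal/mol, is what to expect at ωB97M-V/def2-TZVP: it held in eight of ten or more of these steps. Tried on this step: 58.6 kcal/mol expected, 58.2 kcal/mol found at ωB97M-V/def2-TZVP: off by 0.4 kcal/mol, inside the allowance.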